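`[H]/N=[C:7](\N/[C:1](N)=[C:3](/C)O)[O:4]C`

The ring of atoms in which the bonds change has four members at the saddle point: C7, C1, C3 and O4. The step is drawn as `[H]/N=[C:7](\N/[C:1](N)=[C:3](/C)O)[O:4]C>>[H]/N=[C:7]1\N[C@:1]1(N)[C@:3](C)(O)[O:4]C`. The steps of one class all share one pattern of changing bonds between the same elements; in this step a carbon-carbon bond forms, a carbon-oxygen bond forms, a carbon-oxygen bond breaks and a carbon-carbon double bond becomes a single bond; the members are steps that start from one molecule, taken from a public data set and computed anew. In the steps of one class the same bonds change and the same ones share an atom; the members have at most 10 non-hydrogen atoms.

What is the reactant? It is one open-chain molecule, in which a nitrogen carrying one hydrogen links C7 to C1. C7 bears an imino group and the oxygen O4, and O4 carries a methyl group. C1 bears an amino group and stands in a double bond to C3. C3 bears a methyl group and a hydroxy group.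

Which bonds change between these atoms? C7-C1 forms between two carbons that the linking nitrogen already joins. C3-O4 forms on the carbon that bears the methyl and hydroxy groups. C7-O4 breaks, and the oxygen leaves C7 with its methyl group. C1-C3 drops to a single bond.

What is new in the product? A ring of three atoms, made of C7, C1 and the linking nitrogen, stands where the chain stood. C7 now bears C1 in the place of O4, beside the imino group and the ring nitrogen. C1 bears C7, the ring nitrogen, the amino group and C3, all by single bonds. C3 bears the methoxy group through O4, along with its methyl group, its hydroxy group and C1. Both C1 and C3 are drawn as stereocentres.

The two barriers are taken from the minimum at the reactant end of the path; one level serves throughout, B3LYP-D3(BJ)/def2-SVP in the gas phase, for geometries and harmonic frequencies too; in this class one molecule passes through the saddle point. Vibrations keep half a quantum each even at absolute zero: the zero-point energy; its change on the way to the saddle point goes into the barrier. This step's barrier: 78.5 kcal/mol in electronic energy, 76.3 kcal/mol with zero-point energy; the correction is -2.2 kcal/mol. In the 120 steps counted for this class the median correction is -2.5 kcal/mol, four in five from -3.4 kcal/mol to -1.7 kcal/mol; this step's correction lies inside that range. To estimate a further step of this class, take 2.5 kcal/mol off its electronic barrier and expect to be within 0.9 kcal/mol, as for at least four in five counted steps. 78.5 kcal/mol less 2.5 kcal/mol leaves 76.0 kcal/mol; computed: 76.3 kcal/mol; the gap, 0.3 kcal/mol, lies inside the margin.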